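The forecaster thought of a ring on seeing the two sides of this step. As drawn, the step is `N/[C:3](=[CH:9]/[NH2:7])[CH:5](N)[CH3:1]>>[H]/[N:7]=[CH:9]/[C:3](N)=[CH:5]/N.[CH4:1]`.

Which atoms take part? H7 sits on N7, N7 is joined to C9, C9 carries a double bond to C3, C3 is joined to C5, and C5 holds the methyl carbon C1. These six atoms form the ring of the transition state. C1-H7 forms, while N7-H7 and C1-C5 break. C9-N7 rises to a double bond, C9-C3 drops to a single bond, and C3-C5 rises to a double bond. The small product is methane, and the large one keeps the amino groups on C3 and C5.

How high should the climb be? The forecaster reasoned that a carbon-carbon sigma bond would have to break and that a methyl carbon would be a poor acceptor for the hydrogen. The electron-donating amino groups and the cyclic array of six electrons should lower that cost somewhat. The forecaster concluded that the barrier should stand near the middle of the range for fragmentations of this kind.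

How far should the hydrogen have travelled at the saddle point? The forecaster pictured N7-H7 stretched but still clearly present. It reasoned that C1-H7 would be the longer of the two and only partly made, since carbon should be the weaker acceptor of hydrogen.

Where should the transition state sit? The forecaster reasoned that the step would not be strongly exothermic and that the bond changes would be balanced. It concluded that the transition state should sit midway.

Now the climb itself. Unless something else is named, an energy here is an electronic energy at ωB97M-V/def2-TZVP on geometries from B3LYP-D3(BJ)/def2-SVP in the gas phase, and a barrier is counted from the minimum at the reactant end of the path. For this step the calculation gives a 56.1 kcal/mol barrier in electronic energy above the minimum at the reactant end of the path at ωB97M-V/def2-TZVP//B3LYP-D3(BJ)/def2-SVP in the gas phase. The blind forecast of 52.0 kcal/mol for the barrier in electronic energy above the minimum at the reactant end of the path at ωB97M-V/def2-TZVP//B3LYP-D3(BJ)/def2-SVP in the gas phase came out 4.1 kcal/mol too low.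

The whole step comes with a reaction energy of 7.3 kcal/mol in electronic energy between the minima at the two ends of the path at ωB97M-V/def2-TZVP//B3LYP-D3(BJ)/def2-SVP in the gas phase.

Next, the hydrogen on its way between nitrogen and carbon. The bond it is leaving opens the path with an N7-H7 distance of 1.02 Å at the reactant end of the path, and the saddle point has an N7-H7 distance of 1.14 Å at the transition state. The forecast of 1.27 Å for N7-H7 came out 0.13 Å too long.

On the carbon side, the new bond comes to rest with a C1-H7 distance of 1.10 Å at the product end of the path, and the optimised saddle point holds a C1-H7 distance of 1.63 Å at the transition state. The forecast of 1.48 Å for C1-H7 came out 0.15 Å too short.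

What happens to the carbon-carbon bond meanwhile? The computed path takes it from a C1-C5 distance of 1.54 Å at the reactant end of the path to a C1-C5 distance of 2.41 Å at the transition state.

What motion runs through the saddle point? The structure has a single imaginary frequency of 714i cm-1. C1-H7 makes up 62% of the stretching of the three forming and breaking bonds in the imaginary mode, N7-H7 makes up 32% of the stretching of the three forming and breaking bonds in the imaginary mode, and C1-C5 makes up 6% of the stretching of the three forming and breaking bonds in the imaginary mode.

Now the bonds at the saddle point. The bond orders are of Wiberg's kind, in the IAO basis and the charges are IAO charges, at B3LYP-D3(BJ)/def2-SVP. The saddle point has a C1-H7 bond order of 0.27 at the transition state, an N7-H7 bond order of 0.64 and a C1-C5 bond order of 0.32. Along the chain of heavy atoms, the structure has a C9-N7 bond order of 1.35, a C9-C3 bond order of 1.45 and a C3-C5 bond order of 1.26.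

Charges come next. The methyl carbon carries -0.39 e on C1 at the reactant end of the path and then -0.64 e on C1 at the transition state. The migrating hydrogen carries 0.24 e on H7 at the reactant end of the path and then 0.22 e on H7 at the transition state.

How far has each bond come? C1-H7 stands at 29% of its change in bond order, N7-H7 stands at 32% of its change in bond order, and C1-C5 stands at 68% of its change in bond order. At the transition state, N7-H7 and C1-H7 are about equally far along, and at the transition state, C1-C5 is further along than N7-H7. The path runs in one stage. The three forming and breaking bonds have made 43% of their change in bond order on average at the transition state. The blind forecast that the transition state would be central holds: the transition state is central.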